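Which bonds have to be made and broken in `C[C@:6]1(C2CCCC2)[CH2:4][CH:3]=[N:1]1>>C/[C:6](C1CCCC1)=[N:1]/[CH:3]=[CH2:4]`? C4-C6 breaks. C4-C3 rises to a double bond, N1-C6 rises to a double bond, and C3-N1 drops to a single bond. The reactant holds a ring of four atoms, N1, C3, C4 and C6, with a methyl group and a cyclopentyl group on C6. In the product those four atoms form an open chain. The step drawn here, read from left to right, is a four-electron ring opening of a 1-azetine.

What does a sceptic need from this step? The height of its saddle point, for a start, and the energy of the product against the reactant. Each of these numbers belongs to a level. Here the saddle point and the minima on both sides were optimised at B3LYP-D3(BJ)/def2-SVP, and every further level is a single point on those structures. How high is the saddle point, then, and how much does the answer depend on the level?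

For the energies, the level is B3LYP-D3(BJ)/def2-SVP in the gas phase, the energies are given in electronic energy and a barrier is counted from the reactant at its lowest located minimum, unless something else is named. The calculation gives a barrier of 34.7 kcal/mol above the reactant at its lowest located minimum, in electronic energy at B3LYP-D3(BJ)/def2-SVP in the gas phase. Does that height belong to one basis set alone? The next level in the series, with the basis set changed, brings a barrier of 32.5 kcal/mol above the reactant at its lowest located minimum, in electronic energy at B3LYP-D3(BJ)/def2-TZVP//B3LYP-D3(BJ)/def2-SVP in the gas phase. A change of density functional is the next test, and it returns a barrier of 37.9 kcal/mol above the reactant at its lowest located minimum, in electronic energy at PBE0-D3(BJ)/def2-SVP//B3LYP-D3(BJ)/def2-SVP in the gas phase. A third density functional brings a barrier of 40.2 kcal/mol above the reactant at its lowest located minimum, in electronic energy at ωB97X-D/def2-SVP//B3LYP-D3(BJ)/def2-SVP in the gas phase. Its partner with the other basis set brings a barrier of 38.4 kcal/mol above the reactant at its lowest located minimum, in electronic energy at ωB97X-D/def2-TZVP//B3LYP-D3(BJ)/def2-SVP in the gas phase.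

Now the other end of the path: what lies between the open chain and the ring? The series starts with a reaction energy of -7.7 kcal/mol between the reactant and the product, each at its lowest located minimum, in electronic energy at B3LYP-D3(BJ)/def2-SVP in the gas phase. With the basis set changed, the entry is a reaction energy of -10.1 kcal/mol between the reactant and the product, each at its lowest located minimum, in electronic energy at B3LYP-D3(BJ)/def2-TZVP//B3LYP-D3(BJ)/def2-SVP in the gas phase. The second density functional brings a reaction energy of -2.6 kcal/mol between the reactant and the product, each at its lowest located minimum, in electronic energy at PBE0-D3(BJ)/def2-SVP//B3LYP-D3(BJ)/def2-SVP in the gas phase. The third brings a reaction energy of -2.3 kcal/mol between the reactant and the product, each at its lowest located minimum, in electronic energy at ωB97X-D/def2-SVP//B3LYP-D3(BJ)/def2-SVP in the gas phase. Its partner with the other basis set closes the series with a reaction energy of -4.2 kcal/mol between the reactant and the product, each at its lowest located minimum, in electronic energy at ωB97X-D/def2-TZVP//B3LYP-D3(BJ)/def2-SVP in the gas phase.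

One question remains: how far, and in which direction, does each barrier stand from the one at the level of the geometry? With B3LYP-D3(BJ)/def2-SVP as the reference, B3LYP-D3(BJ)/def2-TZVP//B3LYP-D3(BJ)/def2-SVP gives a barrier, counted from the reactant at its lowest located minimum, that is 2.2 kcal/mol lower, in electronic energy in the gas phase. Next in the series, with B3LYP-D3(BJ)/def2-SVP as the reference, PBE0-D3(BJ)/def2-SVP//B3LYP-D3(BJ)/def2-SVP gives a barrier, counted from the reactant at its lowest located minimum, that is 3.2 kcal/mol higher, in electronic energy in the gas phase. Then, with B3LYP-D3(BJ)/def2-SVP as the reference, ωB97X-D/def2-SVP//B3LYP-D3(BJ)/def2-SVP gives a barrier, counted from the reactant at its lowest located minimum, that is 5.5 kcal/mol higher, in electronic energy in the gas phase. For the last level, with B3LYP-D3(BJ)/def2-SVP as the reference, ωB97X-D/def2-TZVP//B3LYP-D3(BJ)/def2-SVP gives a barrier, counted from the reactant at its lowest located minimum, that is 3.7 kcal/mol higher, in electronic energy in the gas phase.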